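The forecaster thought first of a hydrogen shift tied to a fragmentation. The starting material is `[H]/N=C(/N=C/N)C(=C)O`, and with its reacting atoms labelled it reads `[H]/N=[C:6](/[N:9]=[CH:4]/N)[C:7](=C)O`. C4 carries H4 and an amino group. C4 is joined to N9, N9 to C6, and C6 to C7, the carbon that bears the hydroxyl group and the methylene end. On going to the products C4-H4 breaks, C7-H4 forms and C6-C7 breaks. Two molecules leave: `N=C=N[C-]=[NH2+]`, which is drawn with a negative carbon next to a positive nitrogen, and `C=CO`.

The forecaster reasoned that H4, C4, N9, C6 and C7 make a small cyclic array for a hydrogen transfer of this sort. It reasoned that the hydrogen would have to travel along a bent path between two carbons that stand close in the chain, and that this alone should make the climb costly. The forecaster argued further that the fragment left by the hydrogen would be charge-separated and therefore costly without a surrounding medium. The other fragment, in the forecaster's view, offered nothing to pay for that. The loss of the conjugated framework of the reactant was expected to add to the bill. On the look of the saddle point, the forecaster reasoned that a step with so poor a product should have a transition state close to the products. It expected the carbon-carbon bond to be largely gone there, and it expected the new bond to hydrogen to be already on its way to a normal length.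

Now to the optimised structures, geometry before energy. At the saddle point the reacting atoms form a ring of five atoms. The bond that is made there is C7-H4 at 1.27 Å at the transition state, against C7-H4 at 1.10 Å at the product end of the path. On that distance, the blind forecast of 1.40 Å for C7-H4 at the transition state came out 0.13 Å too long, which counts as a hit. The bond that H4 leaves starts as C4-H4 at 1.11 Å at the reactant end of the path and is found as C4-H4 at 1.52 Å at the transition state. The link between the two fragments starts as C6-C7 at 1.51 Å at the reactant end of the path, and the saddle point has C6-C7 at 2.08 Å at the transition state. The forecast of 2.20 Å for C6-C7 came out 0.12 Å too long, which counts as a hit.

Lengths are one way to see how far a bond has come; bond orders are another. A word on terms: by bond order is meant the Wiberg bond order in the IAO basis, by charge the IAO charge, at B3LYP-D3(BJ)/def2-SVP. The calculation finds C7-H4 with a bond order of 0.57 at the transition state and C4-H4 with a bond order of 0.35. For the bond between the fragments it has C6-C7 with a bond order of 0.35. The two bonds at N9 take part as well: the saddle point shows C4-N9 with a bond order of 1.51 and C6-N9 with a bond order of 1.44. The bond from C4 to its amino nitrogen also changes, from single in the reactant to double in the product as drawn. Counted as progress, the three forming and breaking bonds have made 63% of their change in bond order on average. Bond by bond, C7-H4, C4-H4 and C6-C7 are about equally far along at the transition state. As for the course of the hydrogen, along the path C4-H4 and C7-H4 change together, and the path has a single stage. Where the saddle point lies on the way from reactant to products: the blind forecast that the transition state would be late holds: the saddle point is late.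

That leaves the energies. For these, the level is ωB97M-V/def2-TZVP//B3LYP-D3(BJ)/def2-SVP in the gas phase and the energies are given in electronic energy, unless something else is named; a barrier is counted from the minimum at the reactant end of the path. The two products lie above the reactant, with a reaction energy of 46.0 kcal/mol in electronic energy between the minima at the two ends of the path at ωB97M-V/def2-TZVP//B3LYP-D3(BJ)/def2-SVP in the gas phase. The climb to the five-atom ring is a barrier in electronic energy above the minimum at the reactant end of the path at ωB97M-V/def2-TZVP//B3LYP-D3(BJ)/def2-SVP in the gas phase that comes to 71.8 kcal/mol. Set against this number, the blind forecast of 62.0 kcal/mol for the barrier in electronic energy above the minimum at the reactant end of the path at ωB97M-V/def2-TZVP//B3LYP-D3(BJ)/def2-SVP in the gas phase came out 9.8 kcal/mol too low.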